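`C[C@@H]1[C@@H](C)[C@H:4]2[CH:3]=[N:6][C@:7]1(C)[N:9]=[N:2]2>>C[C@@H]1[C@@H](C)[CH:4]=[CH:3][N:6]=[C:7]1C.[N:2]#[N:9]`

`C[C@H]1[C@H](C=O)[C@@H:4]2[CH:3]=[N:6][C@@:7]1(C)[N:9]=[N:2]2>>C[C@H]1[C@H](C=O)[CH:4]=[CH:3][N:6]=[C:7]1C.[N:2]#[N:9]`

The pair shown is made of two reactions of a single class: each time, from left to right as drawn, a retro-Diels-Alder loss of dinitrogen from the bridged adduct of an azine and an alkene or allene.

The methyl member and the formyl member share one labelled core. The left-hand side of each is a single bridged bicycle with C4 and C7 as its bridgeheads, linked by three two-atom bridges: the doubly bonded C3-N6 pair, the doubly bonded N9-N2 pair, and two unlabelled ring carbons. The right-hand side of each holds two molecules: dinitrogen, made of N2 and N9, and a six-membered ring of C3, C4, C7, N6 and the two unlabelled carbons. C7-N9 and N2-C4 are gone on the right-hand side. C7-N6 and C4-C3 rise to double bonds, C3-N6 drops to a single bond, and N9-N2 rises to a triple bond. The one changed group stands on the unlabelled ring carbon bonded to C4: a methyl group in the methyl member, a formyl group in the formyl member. On both sides of each reaction that ring carbon is next to C4, an atom whose bonds change. The group therefore stands on a neighbour of C4 and on no labelled atom.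

The four numbers rest on the structures optimised at B3LYP-D3(BJ)/def2-SVP; which member has the lower, that is the more negative, reaction energy is said only for differences above 1.0 kcal/mol; what is compared throughout is the electronic reaction energy in the gas phase; a reaction energy is, for both members, the difference between the separate, relaxed molecules of the two sides, left-hand side subtracted from right-hand side.

The reaction energies at B3LYP-D3(BJ)/def2-SVP are -31.5 kcal/mol (the methyl member) and -33.2 kcal/mol (the formyl member); the formyl member's reaction energy is the lower of the two, by 1.7 kcal/mol.

Taken at B3LYP-D3(BJ)/def2-TZVP, the reaction energy is -37.5 kcal/mol in the methyl member's case and -39.1 kcal/mol in the formyl member's; the two differ by 1.6 kcal/mol, with the formyl member the lower.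

Run the formyl member's reaction forwards and the methyl member's backwards, on paper: the energy of that exchange is the formyl member's reaction energy less the methyl member's.

The methyl member's reaction energy shifts by -6.0 kcal/mol between B3LYP-D3(BJ)/def2-SVP and B3LYP-D3(BJ)/def2-TZVP; the formyl member's shifts by -5.9 kcal/mol; with its sign, the difference is -1.7 kcal/mol before and -1.6 kcal/mol after the change, 0.1 kcal/mol apart.

For this class the count runs over 416 pairs, which draw on 385 reactions: by size, reaction energies shift by 5.7 kcal/mol in the median and differences change by 0.2 kcal/mol; eight in ten differences change by no more than 0.5 kcal/mol; ranking is possible at B3LYP-D3(BJ)/def2-SVP for 191 pairs: at B3LYP-D3(BJ)/def2-TZVP the ranking comes out the same in 182, opposite in none, too close to call in 9; the pairs counted for the class include this pair.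

Given a further pair from this class, take the difference at B3LYP-D3(BJ)/def2-TZVP to be its value at B3LYP-D3(BJ)/def2-SVP: within 0.5 kcal/mol of that value eight times out of ten; the lower member stays the lower in 182 of 191 pairs that can be ranked; for a single reaction energy the median shift is 5.7 kcal/mol: at least twice a difference's 0.2 kcal/mol; the counts compare one setting with the other and give no verdict on either level.

Carried over unchanged, this pair's difference would be off by 0.1 kcal/mol, within the 0.5 kcal/mol allowed; and the formyl member keeps the lower reaction energy from B3LYP-D3(BJ)/def2-SVP to B3LYP-D3(BJ)/def2-TZVP.

How often such an estimate holds was counted on some computed cases of the class; for further cases it may hold less often.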